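Both paths start from the same two molecules, the diene `[CH:3]1=[CH:2]C2([CH:7]=[CH:1]1)CC2` and the thioketone `C[C:5](=[S:4])c1ccco1`, and both make the same two new bonds. The diene is a five-membered ring whose double bonds are C2-C3 and C1-C7. Its remaining ring carbon lies between C2 and C7 and is at the same time a member of a cyclopropane ring, a spiro centre. The thioketone carries a methyl group and a furan ring on C5, and C5 is doubly bonded to S4. The reaction as drawn is `C1CC12[CH:2]=[CH:3][CH:1]=[CH:7]2.C[C:5](c1ccco1)=[S:4]>>C[C@:5]1(c2ccco2)[C@@H:2]2C3(CC3)[C@@H:7]([CH:1]=[CH:3]2)[S:4]1`. C2 is joined to C5 and C7 to S4, so C2-C5 and C7-S4 are the new bonds. C2-C3 and C1-C7 drop to a single bond, C3-C1 rises to a double bond, and C5-S4 drops to a single bond. The product is a bridged bicycle: the spiro carbon forms a bridge of one atom between C2 and C7, C3 and C1 form a bridge of two atoms, and C5 and S4 form the other bridge of two atoms.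

The fork lies in the configuration at C5 alone. The endo path leads to `C[C@@:5]1(c2ccco2)[S:4][C@@H:7]2[CH:1]=[CH:3][C@H:2]1C21CC1`, the exo path to `C[C@:5]1(c2ccco2)[S:4][C@@H:7]2[CH:1]=[CH:3][C@H:2]1C21CC1`, and the connectivity of the two products is identical. What are the lengths of C2-C5 and C7-S4 at each saddle point? How high is each barrier, and does either path stand apart? How do the two reaction energies compare?

On the endo path the reacting atoms form a ring of six atoms, and the optimised structure has 2.33 Å for C2-C5 and 2.29 Å for C7-S4 at the endo transition state. The reacting atoms again form a ring of six atoms in the exo case, with 2.26 Å for C2-C5 and 2.38 Å for C7-S4 at the exo transition state.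

The height of each barrier comes next, and unless something else is named, barriers are counted from the separated molecules and given in electronic energy, in the gas phase, at ωB97M-V/def2-TZVP//B3LYP-D3(BJ)/def2-SVP. For the two paths the calculation finds that the barrier in electronic energy above the separated molecules at ωB97M-V/def2-TZVP//B3LYP-D3(BJ)/def2-SVP in the gas phase on the endo path, 11.0 kcal/mol, and that on the exo path, 10.6 kcal/mol, are about the same. Set side by side, the barrier in electronic energy above the separated molecules at ωB97M-V/def2-TZVP//B3LYP-D3(BJ)/def2-SVP in the gas phase of the exo path and that of the endo path lie 0.4 kcal/mol apart, which counts as about the same. On the verdict, the exo path and the endo path lie too close to name a winner.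

What then separates the two saddle points? At the new carbon-carbon contact, C2-C5 at the endo transition state, 2.33 Å, is longer than that bond at the exo transition state, 2.26 Å. At the new carbon-sulfur contact, C7-S4 at the endo transition state, 2.29 Å, is shorter than that bond at the exo transition state, 2.38 Å. Lengths are one measure of progress and bond orders another; the bond orders are of Wiberg's kind, in the IAO basis, at B3LYP-D3(BJ)/def2-SVP. In these terms, the two paths are about the same in the share of its change in bond order that C2-C5 has made and the share of its change in bond order that C7-S4 has made, all at the transition state. As for the position of the saddle point along each path, the transition state is central in both paths.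

Each path ends in its relaxed bicycle, and the reaction energy in electronic energy between the separate, relaxed molecules of the two sides at ωB97M-V/def2-TZVP//B3LYP-D3(BJ)/def2-SVP in the gas phase on the endo path, -22.0 kcal/mol, and that on the exo path, -22.6 kcal/mol, are about the same. Read once more with the energies of the geometry optimisation, the barrier in electronic energy above the separated molecules at B3LYP-D3(BJ)/def2-SVP in the gas phase on the endo path, 6.8 kcal/mol, and that on the exo path, 6.3 kcal/mol, are about the same.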